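The question: what happens to the bonds in the step `Fc1c(F)c(F)c(C[S@H+:6][SiH2-:2])c(F)c1F>>Fc1c(F)c(F)c(C[S:6][SiH3:2])c(F)c1F`, and how high is its barrier?

Si2-H6 has to form and S6-H6 has to break. The step drawn here, read from left to right, is a shift of a hydrogen from sulfur to silicon in the Lewis adduct of a silylene with a single thiol molecule, the second half of the insertion into the S-H bond, computed in the gas phase. S6 carries H6, Si2 and a methylene group, and that methylene group leads to a benzene ring with five fluorine atoms. Si2 carries two hydrogens of its own. As drawn, S6 bears a formal plus charge and Si2 a formal minus charge, and the product shows neither. Si2 and S6 are bonded to each other on both sides of the arrow, so H6 moves between two neighbouring atoms.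

How far has each bond come at the transition state, where does that point lie between the two ends, and what happens to the charges? By bond order is meant the Wiberg bond order in the IAO basis, by charge the IAO charge, at B3LYP-D3(BJ)/def2-SVP.

The reactant has S6-H6 measuring 1.35 Å at the reactant end of the path, and the product has Si2-H6 measuring 1.49 Å at the product end of the path. Between these ends, the optimised saddle point has lengths of 1.67 Å for Si2-H6 and 1.61 Å for S6-H6 at the transition state. Its bond orders are an Si2-H6 bond order of 0.51 and an S6-H6 bond order of 0.46. At the transition state, Si2-H6 and S6-H6 are about equally far along. In the calculation, on average the two forming and breaking bonds stand at 55% of their change in bond order at the transition state, and the transition state is central. The path has a single stage.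

Which atom gives up electrons on the way to the saddle point? Si2 has a charge of -0.07 e on Si2 at the reactant end of the path and a charge of 0.17 e on Si2 at the transition state. S6 has a charge of 0.22 e on S6 at the reactant end of the path and a charge of -0.02 e on S6 at the transition state. H6 has a charge of 0.11 e on H6 at the reactant end of the path and a charge of 0.07 e on H6 at the transition state.

How high is the barrier, and where does the step end? What follows is electronic energy at ωB97M-V/def2-TZVP on geometries from B3LYP-D3(BJ)/def2-SVP in the gas phase, with each barrier counted from the minimum at the reactant end of the path, wherever nothing else is named. For this step the calculation gives a 17.4 kcal/mol barrier in electronic energy above the minimum at the reactant end of the path at ωB97M-V/def2-TZVP//B3LYP-D3(BJ)/def2-SVP in the gas phase. The step comes out with a reaction energy that comes to -47.5 kcal/mol in electronic energy between the minima at the two ends of the path at ωB97M-V/def2-TZVP//B3LYP-D3(BJ)/def2-SVP in the gas phase.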